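Groups at the reacting atoms first, straight off the drawing: `COc1ccc([N:3]([SiH3:5])[C:6](C)=[O:1])cc1>>COc1ccc(/[N:3]=[C:6](\C)[O:1][SiH3:5])cc1`. On the left, N3 carries three groups: the silyl group with Si5, the acetyl group whose carbonyl carbon is C6, and a benzene ring. That ring has six carbons, and a methoxy group stands on the ring carbon across from the one joined to nitrogen. C6 bears a methyl group and is doubly bonded to O1, which has no other neighbour. Si5 has three hydrogens and N3 as its neighbours. On the right, the same atoms appear in a new arrangement: N3 keeps the ring and is doubly bonded to C6, C6 keeps its methyl group and is singly bonded to O1, and O1 carries the silyl group. So the two sides are isomers, which is worth noting for later: nothing enters and nothing leaves.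

The step drawn here, read from left to right, is a 1,3-shift of a silyl group from nitrogen to oxygen.

Now my own bookkeeping of the step. Four bonds change, and I want each one written down by its atoms. Si5-O1 forms. Si5-N3 breaks. N3-C6 rises to a double bond. C6-O1 drops to a single bond. That makes one bond that forms, one that breaks, and two that stay in place with a new order. N3 is joined to C6, and C6 to O1, on both sides of the arrow, so the silyl group travels from one end of that three-atom chain to the other end. Silicon takes its three hydrogens along. Around the chain, the substituents stay where they were: the methoxy-bearing ring on N3 at one end, the methyl group on C6 in the middle, and O1 bare at the other end until silicon arrives. Neighbour counts are a quick check: N3 goes from three neighbours to two, O1 goes from one to two, and C6 has three on each side.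

At B3LYP-D3(BJ)/def2-SVP in the gas phase: electronic energies, counted from the minimum at the reactant end of the path; a bond's progress is the share made of its change in Wiberg bond order between the path's two ends. 12.8 kcal/mol is the barrier, +3.9 kcal/mol the reaction energy. At the saddle point Si5-O1 measures 1.93 Å (bond order 0.45) and Si5-N3 measures 2.03 Å (bond order 0.46). On the mean the two forming and breaking bonds have come 53% of their way at the saddle point; the 120 steps of its class computed alike show a median of 51%, eight of ten between 48% and 55%: this step lies inside that span. These steps split at their median reaction energy, +4.6 kcal/mol: the less uphill half has its saddle points at a median of 49%, the other half at 52%: 3 points apart, the less uphill half the less far along, but step by step the tie is weak (a correlation of +0.49 between reaction energy and progress; under +0.50): in this class the two halves do not part clearly; this step is of the less uphill half. Three classes computed alike, in the order of their median reaction energies, each with that median and with the median of how far the bonds have come at its saddle points: a [4+2] cycloaddition of an alpha-oxoketene with an alkyne to a 4H-pyran-4-one, 286 steps: -58.4 kcal/mol, 24%; a 4 pi electrocyclic ring closure of a pentadienyl cation, 185 steps: -20.9 kcal/mol, 29%; this step's class, 120 steps: +4.6 kcal/mol, 51%. Eight of ten or more of the steps of this step's class keep within 4 points of its median; allow for as much on a next step of the class.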